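On seeing the two structures, the forecaster thought of a four-centre exchange in which one sigma bond is traded for another across a pi bond. It reasoned that the orbitals at four centres could not all overlap well at once. The barrier should therefore be set by the ring geometry and by the migrating carboxyl carbon. The forecaster argued that the substituents would not help. It pictured the diaminoethene as polarised, with a nucleophilic methylene end and an electrophilic end at the carbon that bears the two amino groups. The imine carbon was thought to be electrophilic as well, so joining those two carbons should go against the natural polarity. From this the forecaster expected the bond between them to be still long at the saddle point, and it expected the bond from the imine carbon to the carboxyl carbon to be stretched there. The forecaster judged that the saddle point would lie midway between the complex and the product.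

Let us put the atoms on the board before we look at any number. We write the reaction as `[H]/N=[CH:5]\[C:6](=O)O.N[C:4](N)=[CH2:1]>>[H]/N=[CH:5]\[C:4](N)(N)[CH2:1][C:6](=O)O`, and partner A is `[H]/N=[CH:5]\[C:6](=O)O`, which bears C5 and C6, and partner B is `[CH2:1]=[C:4](N)N`, which bears C1 and C4. Reading the drawing, C6-C1 forms, C5-C4 forms and C6-C5 breaks. The carboxyl group thus leaves the imine carbon and ends on the methylene carbon, while the imine carbon ends on the carbon with the two amino groups. The reacting atoms C1, C4, C5 and C6 make a ring of four atoms at the transition state.

Which way do the electrons go when the two meet? For the frontier orbitals we have that the gap from the HOMO of partner A to the LUMO of partner B at B3LYP-D3(BJ)/def2-SVP, 8.9 eV, is larger than the gap from the HOMO of partner B to the LUMO of partner A at B3LYP-D3(BJ)/def2-SVP, 3.1 eV. One convention is needed before we speak of charge: by bond order is meant the Wiberg bond order in the IAO basis, by charge the IAO charge, at B3LYP-D3(BJ)/def2-SVP. With that settled, partner B has given up 0.58 e of charge at the transition state.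

Now the geometry. How far apart are C5 and C4 at the saddle point? The optimised structure has a C5-C4 distance of 2.30 Å at the transition state, against a C5-C4 distance of 1.54 Å at the product end of the path. On this distance, the blind forecast of 2.20 Å for C5-C4 at the transition state was 0.10 Å too short, which counts as a hit. Next to it on the board is the bond that the carboxyl group gives up. We start with a C6-C5 distance of 1.50 Å at the reactant end of the path, and at the top of the path we find a C6-C5 distance of 1.94 Å at the transition state. The forecast of 1.95 Å for C6-C5 was 0.01 Å too long, which counts as a hit. The third bond of the ring completes the picture, with a C6-C1 distance of 1.53 Å and a C6-C1 distance of 1.51 Å at the product end of the path.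

What does the motion over the top consist of? The saddle point carries a single imaginary frequency of 577i cm-1. Within that mode C6-C5 makes up 69% of the stretching of the three forming and breaking bonds in the imaginary mode, and C5-C4 makes up 30% of the stretching of the three forming and breaking bonds in the imaginary mode. As for the course of the path, the path runs in two stages through a single transition state, with no minimum between them.

Then the height of the climb. We fix our convention once: barriers are counted from the complex of the two partners; unless something else is named they are given in electronic energy, in the gas phase, at ωB97M-V/def2-TZVP//B3LYP-D3(BJ)/def2-SVP. Starting with the level of the geometry, we get a barrier in electronic energy above the complex of the two partners at B3LYP-D3(BJ)/def2-SVP in the gas phase that comes to 43.9 kcal/mol. A second functional yields a barrier in electronic energy above the complex of the two partners at M06-2X/def2-TZVP//B3LYP-D3(BJ)/def2-SVP in the gas phase that comes to 46.5 kcal/mol. Our reference value is a barrier in electronic energy above the complex of the two partners at ωB97M-V/def2-TZVP//B3LYP-D3(BJ)/def2-SVP in the gas phase that comes to 45.2 kcal/mol. For this number, the blind forecast of 45.0 kcal/mol for the barrier in electronic energy above the complex of the two partners at ωB97M-V/def2-TZVP//B3LYP-D3(BJ)/def2-SVP in the gas phase was 0.2 kcal/mol too low, which counts as a hit. Across the whole step we note a reaction energy of -12.8 kcal/mol in electronic energy between the minima at the two ends of the path at ωB97M-V/def2-TZVP//B3LYP-D3(BJ)/def2-SVP in the gas phase.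

Where on the way from complex to product does the saddle point stand? We go through the bonds one by one in bond order. In the calculation C6-C1 stands at 94% of its change in bond order at the transition state, whereas C5-C4 stands at 21% of its change in bond order. For the bond being given up, C6-C5 stands at 52% of its change in bond order. Over the set, on average the three forming and breaking bonds stand at 56% of their change in bond order. Regarding the position, the blind forecast that the transition state would be central holds: the saddle point is central.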